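Which atoms of this azide and this alkyne join in the step, and what does each of them carry? In `Fc1cccc([N:4]=[N+:3]=[N-:5])c1.C[C:2]#[C:7]Br>>C[c:2]1[n:4](-c2cccc(F)c2)[n:3][n:5][c:7]1Br`, N4 carries a phenyl ring with a fluorine meta to it, C2 carries a methyl group and C7 carries a bromine, while N5 is the terminal nitrogen of the azide and carries no group. As drawn, from left to right, this step is a 1,3-dipolar cycloaddition of an azide to an alkyne. The first molecule on the left is an aryl azide: N4, N3 and N5 form a chain, with the formal positive charge on the central N3 and the formal negative charge on the terminal N5. The second molecule on the left is a bromoalkyne, with a triple bond between C2 and C7. The right side holds one molecule, a triazole: a five-membered ring of C2, N4, N3, N5 and C7, with three nitrogens in a row and two adjacent carbons. Two bonds form: N4-C2, which links the aryl-bearing nitrogen to the methyl-bearing carbon, and N5-C7, which links the terminal nitrogen to the bromine-bearing carbon. No drawn bond breaks. The product carries no formal charges. All energies are electronic energies in the gas phase; each reaction energy is taken between the separate, relaxed molecules of the two sides; both levels are run on one set of geometries, from B3LYP-D3(BJ)/def2-SVP. The reaction energy of this step is -64.3 kcal/mol at B3LYP/def2-SVP, -72.0 kcal/mol at B3LYP-D3(BJ)/def2-SVP: the reaction energy shifts by -7.7 kcal/mol. Within the class, over 427 counted steps, the median shift is -6.7 kcal/mol and eight of ten fall between -8.2 kcal/mol and -5.3 kcal/mol; among those counted, this step lies inside that span. With a further step of this class in hand, the reaction energy at B3LYP-D3(BJ)/def2-SVP is estimated as the one at B3LYP/def2-SVP less 6.7 kcal/mol, with a margin of 1.5 kcal/mol, that span's farthest reach from its median; the margin tells how well the one level can stand in for the other in this class, not how accurate either is. This step by the rule: -64.3 kcal/mol less 6.7 kcal/mol comes to -71.0 kcal/mol; the value computed at B3LYP-D3(BJ)/def2-SVP is -72.0 kcal/mol; the two values lie 1.0 kcal/mol apart, inside the margin.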